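`[Pd+:5](<-[P:2](C1CCCCC1)(C1CCCCC1)C1CCCCC1)(<-[OH:6][B-:4](O)(O)[c:3]1cccs1)[c:1]1c(C)cc(NC(c2c(C)c(C(=O)N)c(N)s2)=O)cc1>>[Pd:5](<-[P:2](C1CCCCC1)(C1CCCCC1)C1CCCCC1)(<-[OH:6][B:4](O)O)([c:1]1ccc(NC(=O)c2c(c(c(N)s2)C(=O)N)C)cc1C)[c:3]1sccc1`

Start at the far end of the aryl ligand, at the thiophene ring that carries an amino group, a primary carboxamide and a methyl group. An amide link leads from that ring to a benzene ring, with the amide nitrogen across the ring from C1 and a methyl group beside C1. C1 is bound to Pd5, which bears a positive charge and also holds P2 and O6. The phosphine is tricyclohexylphosphine, bound through P2. O6 is a hydroxyl oxygen on the negatively charged B4, which also carries two further hydroxyl groups and the thienyl ring at C3. The step is the transmetalation of an aryl boronate to palladium. At the start C3 is bound to B4 and already reaches the fourth site on Pd5. The neural network potential OrbMol v2 provided both geometries and energies.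

The forecaster read Pd5 as a cationic centre whose open site was already partly filled by the electron-rich C3, opposite P2, with anionic B4 tethered through O6. It judged that the charge separation and the rigid ring of Pd5, O6, B4 and C3 were already in place, so little reorganisation was needed. The step looked to it like a transfer of the C3-B4 bonding pair onto palladium while boron relaxed towards neutral boric acid, with the nucleophilic thienyl carbon migrating readily and the cancelling of charges in the gas phase adding a strong drive. It therefore expected a low barrier, limited by ring strain and by the strong pull of the phosphine on the site facing it, the site receiving C3. For the end it weighed the cost of two carbon groups side by side on palladium and a weak oxygen donor across from C1 against the regained planarity at boron and the cancelled charges, and it committed to clear exothermicity. Given that driving force, it placed the saddle point fairly early, with Pd5-C3 still somewhat longer than its final value and C3-B4 only partly stretched.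

Turn first to the energy. The scale is gas-phase electronic energy, from the starting form. The computation gives a 6.3 kcal/mol barrier. One initial conformer lies behind the barrier. On the barrier the forecaster gave 7.0 kcal/mol, which is 0.7 kcal/mol too high. The end lies 10.2 kcal/mol below the start. The step then carries a return barrier of 16.5 kcal/mol. For the end minus the start the guess came to -18.0 kcal/mol, 7.8 kcal/mol too low. The potential was fitted to ωB97M-V in def2-TZVPD.

Now turn to the geometry. At the finish, B4 keeps its hydroxyl groups and stays on Pd5 through O6, while the thienyl ring sits on the metal through C3. The bond Pd5-C3 is completed, and C3-B4 is lost. Pd5-C3 runs from 2.34 Å through 2.11 Å at the top to 2.04 Å. On the forming bond at the transition state the forecaster said 2.25 Å, which is 0.14 Å too long. C3-B4 is 1.66 Å at the outset and 2.00 Å at the top. The guess of 1.88 Å for the breaking bond at the saddle point ended up 0.12 Å too short. What happens around the metal? At the top the four atoms on Pd5 pair off, C3 across from P2 and O6 across from C1. At the top the angle P2-Pd5-C3 is 178°, at the finish 176°. At the top the angle C1-Pd5-C3 comes to 90°; it is 102° at the outset and 84° at the finish. At the outset Pd5-O6 is 2.16 Å, at the top 2.19 Å. Pd5-P2 is 2.27 Å at the outset, 2.34 Å at the top and 2.39 Å at the finish. The earlier and later steps of the cycle were not calculated.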